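The question is how the acetyl group of `C/[N:1]=[C:5](/[O:6][C:3](C)=O)c1ccc(C(F)(F)F)cc1` passes from O6 to N1 to give `CC(=O)N(C)C(=O)c1ccc(C(F)(F)F)cc1`, how high the barrier is, and what the transition state looks like.

Seeing the structures, the forecaster pictured an intramolecular acyl shift from oxygen to nitrogen. The transfer should run through a cyclic arrangement in which N1, C5, O6 and C3 are all bonded, and C3 should bridge the two heteroatoms. The imine nitrogen N1 would be the nucleophile, and its lone pair would attack the acetyl carbonyl carbon C3. The forecaster reasoned that the trifluoromethyl group on the aryl ring would slightly weaken N1 as a nucleophile. The forecaster thought that the same group would also help O6 on its way to a carbonyl oxygen. The forecaster concluded that these two effects would largely cancel for the barrier. The forecaster argued that an amide-type bond replacing an ester-type bond would make the product the more stable side. The barrier should still be raised, because the ring angles would be severely deformed at the transition state and, the forecaster mistakenly thought, the nitrogen lone pair would be delocalized in the imidate; that lone pair in fact lies in the plane of the imidate, outside the π system. The forecaster reasoned that the ring would force both partial bonds to be fairly stretched, and it concluded that the transition state would be central. At that point N1-C3 should be somewhat longer than O6-C3.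

The drawn structures settle the bookkeeping. In the reactant, O6 is bonded to the acetyl carbon C3, N1 carries a methyl group, and C5 carries the aryl ring. In the product, N1 is bonded to the methyl group, C3 and C5. So N1-C3 forms, O6-C3 breaks, C5-O6 rises to a double bond and C5-N1 drops to a single bond.

The calculation locates a saddle point with a single imaginary frequency of 359i cm-1. For the forming bond, the optimised structures have N1-C3 at 1.42 Å at the product end of the path and N1-C3 at 1.91 Å at the transition state. The forecast of 1.88 Å for N1-C3 came out 0.03 Å too short, which counts as a hit. The breaking bond starts with O6-C3 at 1.39 Å at the reactant end of the path and reaches O6-C3 at 1.75 Å at the transition state. The forecast of 1.80 Å for O6-C3 came out 0.05 Å too long, which counts as a hit.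

Now the energy of the step. The level is ωB97M-V/def2-TZVP//B3LYP-D3(BJ)/def2-SVP in the gas phase and the energies are given in electronic energy, unless something else is named; a barrier is counted from the minimum at the reactant end of the path. The step as a whole comes with a reaction energy in electronic energy between the minima at the two ends of the path at ωB97M-V/def2-TZVP//B3LYP-D3(BJ)/def2-SVP in the gas phase that comes to -18.9 kcal/mol. The continuum media come next. Going from the gas phase to the SMD (solvation model based on density) continuum model of acetonitrile at B3LYP-D3(BJ)/def2-SVP, in electronic energy, moves the barrier, counted from the reactant at its lowest located minimum, by 0.5 kcal/mol, which counts as about the same. Going from the gas phase to the SMD (solvation model based on density) continuum model of toluene at B3LYP-D3(BJ)/def2-SVP, in electronic energy, lowers the barrier, counted from the reactant at its lowest located minimum, by 1.3 kcal/mol. The height of the barrier itself remains to be given. On the geometries optimised at B3LYP-D3(BJ)/def2-SVP, the saddle point's and those of the minima on both sides, the barrier in electronic energy above the minimum at the reactant end of the path in the gas phase comes to 15.6 kcal/mol at B3LYP-D3(BJ)/def2-SVP, 15.6 kcal/mol at B3LYP-D3(BJ)/6-31G(d), 19.0 kcal/mol at M06-2X/6-311+G(d,p), 19.5 kcal/mol at M06-2X/def2-TZVP and 17.0 kcal/mol at ωB97M-V/def2-TZVP. The blind forecast of 31.0 kcal/mol for the barrier in electronic energy above the minimum at the reactant end of the path at ωB97M-V/def2-TZVP//B3LYP-D3(BJ)/def2-SVP in the gas phase came out 14.0 kcal/mol too high.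

That leaves the look of the transition state. Bond orders are Wiberg bond orders in the IAO basis and charges are IAO charges, at B3LYP-D3(BJ)/def2-SVP. The two bonds to C3 carry a bond order of 0.41 for N1-C3 at the transition state and a bond order of 0.49 for O6-C3. Around C5, the structure has a bond order of 1.27 for C5-O6 and a bond order of 1.55 for C5-N1. N1-C3 stands at 38% of its change in bond order, and O6-C3 stands at 50% of its change in bond order. The two forming and breaking bonds have made 44% of their change in bond order on average, with a synchronicity of 0.86 at the transition state. N1-C3 makes up 45% of the stretching of the two forming and breaking bonds in the imaginary mode, and O6-C3 makes up 55% of the stretching of the two forming and breaking bonds in the imaginary mode. The blind forecast that the transition state would be central holds: this is a central transition state.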